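Notes to self on this step: `C[CH:2]=[N+:6]=[N-:8].C[CH:5]=[S:4]>>C[C@@H:2]1[N:6]=[N:8][C@@H:5](C)[S:4]1`. C2 bears a methyl group and a hydrogen and is double-bonded to N6, which is double-bonded to N8; N6 carries a formal plus charge and N8 a formal minus charge. C5 bears a methyl group and a hydrogen and is double-bonded to S4.

As drawn, from left to right, this step is a 1,3-dipolar cycloaddition of a diazo compound to a thiocarbonyl group.

Partner A is `C[CH:2]=[N+:6]=[N-:8]`, which bears C2, N6 and N8, and partner B is `C[CH:5]=[S:4]`, which bears S4 and C5. Two bonds form, C2-S4 and N8-C5, and they close a ring of five atoms: C2, N6, N8, C5, S4. C2-N6 drops to a single bond, and so does S4-C5.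

Open questions. Do the two new bonds form in one go, or does one of them go on its own? Where on the path does the saddle point lie? Which partner hands electrons to which? What does it cost to bend each partner into shape?

The optimised saddle point has C2-S4 at 2.51 Å and N8-C5 at 2.26 Å at the transition state. In the finished ring there is C2-S4 at 1.85 Å at the product end of the path and N8-C5 at 1.48 Å. For the bonding, the charges are IAO charges and the bond orders are of Wiberg's kind, in the IAO basis, at B3LYP-D3(BJ)/def2-SVP. The saddle point has C2-S4 with a bond order of 0.29 at the transition state and N8-C5 with a bond order of 0.30. Of the old bonds, it keeps C2-N6 with a bond order of 1.35 and S4-C5 with a bond order of 1.59. C2-S4 has made 28% of its change in bond order, and N8-C5 has made 26% of its change in bond order. At the transition state, C2-S4 and N8-C5 are about equally far along, and along the path C2-S4 and N8-C5 change together. As for the place on the path, the transition state is early, and the path has a single stage.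

Now the electrons. The gap from the HOMO of partner A to the LUMO of partner B at B3LYP-D3(BJ)/def2-SVP, 3.6 eV, is smaller than the gap from the HOMO of partner B to the LUMO of partner A at B3LYP-D3(BJ)/def2-SVP, 4.8 eV. In the calculation, partner A has given up 0.18 e of charge at the transition state, and partner B has taken up 0.18 e of charge at the transition state.

Energies next. Unless something else is named, an energy here is a free energy (harmonic, 1 M) at PBE0-D3(BJ)/def2-SVP on geometries from B3LYP-D3(BJ)/def2-SVP in the gas phase, and a barrier is counted from the separated molecules. Bending each partner into its saddle-point shape has a price: the electronic distortion energy of partner B at B3LYP-D3(BJ)/def2-SVP in the gas phase, 3.4 kcal/mol, is smaller than that of partner A, 11.7 kcal/mol. Against that stands an electronic interaction energy of -17.8 kcal/mol between the two distorted partners at the transition state at B3LYP-D3(BJ)/def2-SVP in the gas phase.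

How high is the climb? The calculation gives an 8.6 kcal/mol barrier in free energy (harmonic, 1 M) above the separated molecules at PBE0-D3(BJ)/def2-SVP//B3LYP-D3(BJ)/def2-SVP in the gas phase. The step ends with a reaction energy of -25.9 kcal/mol in free energy (harmonic, 1 M) between the separate, relaxed molecules of the two sides at PBE0-D3(BJ)/def2-SVP//B3LYP-D3(BJ)/def2-SVP in the gas phase.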